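Drawn out, the step is `C/[N:6]=[CH:4]/[O:9][C:3](=O)c1ccncc1>>C[N:6]([CH:4]=[O:9])[C:3](=O)c1ccncc1`. As drawn, from left to right, this step is a Mumm rearrangement. On the left, N6 carries a methyl group and is joined by a double bond to C4. C4 carries one hydrogen and O9, and the double bond is drawn with the methyl group and O9 on opposite sides. O9 links C4 to C3, the carbon of a carbonyl group. C3 has three neighbours: O9, its own carbonyl oxygen and a carbon of the pyridine ring. The pyridine ring is a six-membered ring with one nitrogen atom, and its point of attachment stands opposite that nitrogen. N6, C4 and O9 make an open chain, with C3 attached at the oxygen end. N6 has no bond to C3 as drawn, and it stands two bonds from O9 along that chain. Four bonds change in this step. The bond N6-C3 forms, and the bond O9-C3 breaks. C4-O9 rises to a double bond, and C4-N6 drops to a single bond. The carbonyl oxygen on C3, the methyl group on N6, the hydrogen on C4 and the pyridine ring stay where they are drawn on the left. In the product `C[N:6]([CH:4]=[O:9])[C:3](=O)c1ccncc1`, N6 now bears three carbons: the methyl carbon, C4 and C3. C4 is now a formyl carbon with O9 as its carbonyl oxygen, and two carbonyl groups share N6.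

Gas phase, electronic energies, barriers from the reactant at its lowest located minimum; the geometries come from B3LYP-D3(BJ)/def2-SVP. This step's barrier reads 23.8 kcal/mol at B3LYP/def2-SVP and 22.0 kcal/mol at B3LYP-D3(BJ)/def2-SVP, a move by -1.8 kcal/mol. Over 110 steps of the class, computed alike, that change has a median of -1.0 kcal/mol; its middle eight tenths run from -2.0 kcal/mol to +0.3 kcal/mol: this step lies inside that span. What to allow for on a next step of this class computed alike: 1.3 kcal/mol around the barrier at B3LYP/def2-SVP with the class's median added, as in eight of ten or more of these steps. On this step itself 23.8 kcal/mol with the median added gives 22.8 kcal/mol, 0.8 kcal/mol from the 22.0 kcal/mol at B3LYP-D3(BJ)/def2-SVP: within that allowance; without the median added the miss is 1.8 kcal/mol; this step is one of the 110 steps counted.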